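Let us begin with what the board shows. On the left we have `Br[C:4]#[N+:3][O-:2]`: bromine sits on C4, C4 is tied to N3, and N3 carries O2, with the formal positive charge on nitrogen and the negative one on oxygen. Beside it stands `C[C:5](C)=[CH:1]c1ccc(Cl)cc1`, with a double bond between C1 and C5. C5 carries two methyl groups. C1 carries one hydrogen and a chlorophenyl ring, with the chlorine para to the point of attachment. The two alkene carbons differ, and the two ends of the three-atom unit differ, so two ways of joining them can be drawn.

One way joins C4 to C5 and O2 to C1: `Br[C:4]#[N+:3][O-:2].C[C:5](C)=[CH:1]c1ccc(Cl)cc1>>C[C:5]1(C)[C:4](Br)=[N:3][O:2][C@@H:1]1c1ccc(Cl)cc1`. Here C4-C5 forms and O2-C1 forms, and the carbon with the methyl groups ends up bonded to carbon. We call this the methyl-bearing carbon at carbon path. The other way swaps the partners: `Br[C:4]#[N+:3][O-:2].C[C:5](C)=[CH:1]c1ccc(Cl)cc1>>C[C:5]1(C)[O:2][N:3]=[C:4](Br)[C@@H:1]1c1ccc(Cl)cc1`. Now C4-C1 forms and O2-C5 forms, and that same carbon ends up bonded to oxygen, which gives us the methyl-bearing carbon at oxygen path. In each product the five ring atoms are C1, C5, C4, N3 and O2, and the two drawings differ in what is bonded to what. In each, the old double bond between C1 and C5 drops to a single bond, and the triple bond between C4 and N3 drops to a double bond, in the same step.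

What should we expect from these drawings alone? The forecaster reasoned that C4 would be the more demanding end of the dipole because of its bromine and its tighter forming bond. The forecaster expected that the two methyl groups would press on that bromine if C4 came in at C5. It argued that building a quaternary centre through the tighter bond would cost energy. The oxygen should take C5 with its looser forming bond, and C1 should offer C4 a hydrogen and a flat ring that could turn aside. The forecaster thought that the methyl groups would push nucleophilic character toward C1, and it thought that the chlorophenyl ring would favour the opposite orientation. The forecaster judged that these two effects would partly cancel, and it reasoned that the argument from the methyl groups would decide. The forecaster expected that the methyl-bearing carbon at oxygen path would have the lower barrier, and it guessed a definite size for the gap.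

What follows is electronic energy at ωB97M-V/def2-TZVP on geometries from B3LYP-D3(BJ)/def2-SVP in the gas phase, with each barrier counted from the separated molecules, wherever nothing else is named. On the ordering of the two barriers, the blind forecast that the methyl-bearing carbon at oxygen path would have the lower barrier holds: the barrier in electronic energy above the separated molecules at ωB97M-V/def2-TZVP//B3LYP-D3(BJ)/def2-SVP in the gas phase on the methyl-bearing carbon at oxygen path, 9.4 kcal/mol, is lower than that on the methyl-bearing carbon at carbon path, 12.7 kcal/mol. As for the size of the gap, the blind forecast of 2.0 kcal/mol for the gap by which the methyl-bearing carbon at oxygen path would lie below the other, both barriers taken in electronic energy above the separated molecules at ωB97M-V/def2-TZVP//B3LYP-D3(BJ)/def2-SVP in the gas phase, came out 1.3 kcal/mol too small, which counts as a hit.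

Written as a single difference, the barrier in electronic energy above the separated molecules at ωB97M-V/def2-TZVP//B3LYP-D3(BJ)/def2-SVP in the gas phase of the methyl-bearing carbon at carbon path lies 3.3 kcal/mol above that of the methyl-bearing carbon at oxygen path. On this pair of barriers, the methyl-bearing carbon at oxygen path is favoured over the methyl-bearing carbon at carbon path, of the paths computed.

Now we follow each path to its saddle point. At both saddle points the reacting atoms form a ring of five atoms. We take the methyl-bearing carbon at carbon path, where the optimised structure has C4-C5 at 2.28 Å and O2-C1 at 2.45 Å at the transition state of the methyl-bearing carbon at carbon path. Its rival has C4-C1 at 2.27 Å and O2-C5 at 2.43 Å at the transition state of the methyl-bearing carbon at oxygen path.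

How far have the bonds come at these points? For that question, by bond order is meant the Wiberg bond order in the IAO basis, at B3LYP-D3(BJ)/def2-SVP. We write down the position of each saddle point on its path: the transition state is early in both paths. Setting the two paths next to each other, the two paths are about the same in the mean share of their change in bond order that the two forming bonds have made and the synchronicity, all at the transition state.

Now we turn to the product side of the board, with the two rings fully drawn. In the calculation, the reaction energy in electronic energy between the separate, relaxed molecules of the two sides at ωB97M-V/def2-TZVP//B3LYP-D3(BJ)/def2-SVP in the gas phase on the methyl-bearing carbon at carbon path, -58.1 kcal/mol, is higher than that on the methyl-bearing carbon at oxygen path, -60.4 kcal/mol.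

We finish with a second pair of barriers on the board: the barrier in electronic energy above the separated molecules at B3LYP-D3(BJ)/def2-SVP in the gas phase on the methyl-bearing carbon at oxygen path, 4.4 kcal/mol, is lower than that on the methyl-bearing carbon at carbon path, 6.8 kcal/mol.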